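As drawn, the ketene `CC(C)=[C:5]=[O:7]` carries two methyl groups on the carbon next to C5, and C5 itself is doubly bonded both to that carbon and to O7. Its partner `N/[CH:1]=[N:8]/[H]` has an amino group on C1, which also bears H1 and is doubly bonded to N8; N8 bears H8. The products are the enol `CC(C)=[CH:5][OH:7]` and `N[C:1]#[N:8]`. Two bonds form and two break. C5-H1 forms and O7-H8 forms, while C1-H1 breaks and N8-H8 breaks. In the drawn structures C1-N8 goes from a double to a triple bond, and C5-O7 drops to a single bond. The reacting atoms form a ring of six atoms at the transition state.

From the structures alone, a forecaster expected the two hydrogen transfers to be unequal partners. The forecaster reasoned that moving H8 between two heteroatoms should be the cheap event. It reasoned that this transfer would also make C5 a readier recipient and H1 easier to release. The exchange of H1 between two carbons was expected to be the harder event, since both carbons would have to rehybridise. The forecaster concluded that O7-H8 would change before C1-H1, and that the path would run in two stages through a single transition state. For the height of the barrier, the forecaster argued that the methyl groups should make C5 a poorer acceptor, and that the carbon-bound hydrogen would be a reluctant one to give up. It thought that the energy released on making the triple bond would keep the transition state from lying near the product end, and it guessed a central position.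

Two conventions are needed to follow the path: barriers are counted from the complex of the two partners; unless something else is named they are given in electronic energy, in the gas phase, at B3LYP-D3(BJ)/def2-SVP, and bond orders are Wiberg bond orders in the IAO basis.

The place to look on the reactant side of the summit is the pair of contacts from H1 to C5 and from H8 to O7, set against the two bonds that still carry these hydrogens: 25% into the stretch of the path in which the bonds change, the electronic energy at B3LYP-D3(BJ)/def2-SVP in the gas phase stands at 19.3 kcal/mol above the complex of the two partners; C5-H1 is 1.72 Å long (bond order 0.10), O7-H8 is 1.76 Å long (0.06), C1-H1 is 1.14 Å long (0.81), N8-H8 is 1.02 Å long (0.84).

Next comes the summit itself. As to its location, the transition state comes at 60% of the stretch of the path in which the bonds change. The position in terms of bond change: the blind forecast that the transition state would be central holds: judged by how far the bond changes have come, the transition state is central. For the height, the path's own level yields a barrier of 36.0 kcal/mol in electronic energy above the complex of the two partners at B3LYP-D3(BJ)/def2-SVP in the gas phase, and a single-point energy on the same geometry gives a barrier of 44.7 kcal/mol in electronic energy above the complex of the two partners at ωB97M-V/def2-TZVP//B3LYP-D3(BJ)/def2-SVP in the gas phase. Against the first of these values, the blind forecast of 27.0 kcal/mol for the barrier in electronic energy above the complex of the two partners at B3LYP-D3(BJ)/def2-SVP in the gas phase came out 9.0 kcal/mol too low.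

Beyond the summit the same four distances are worth reading again, now with attention to which atom each hydrogen sits beside: 76% into the stretch of the path in which the bonds change, the electronic energy at B3LYP-D3(BJ)/def2-SVP in the gas phase stands at 24.9 kcal/mol above the complex of the two partners; C5-H1 is 1.11 Å long (bond order 0.83), O7-H8 is 1.02 Å long (0.65), C1-H1 is 1.68 Å long (0.11), N8-H8 is 1.49 Å long (0.22).

Do the four bonds change in separate episodes? The blind forecast that the path would run in two stages does not hold: along the path the bonds change in one stage. Regarding the sequence of the two transfers, the forecast that O7-H8 would change before C1-H1 along the path has the printed bond orders leaning against it: they put C1-H1 ahead, though the lead is not wide enough on every measure for a firm call.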